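Note to self, groups on the reacting atoms, straight off the drawing: `C[C:5]#[N+:8][CH2-:4].C[C:3]#[C:6]c1ccc(C#N)cc1>>C[C:5]1=[N:8][CH2:4][C:3](C)=[C:6]1c1ccc(C#N)cc1`. In the charged partner, C5 carries a methyl group and C4 is a methylene end with two hydrogens. Between them sits N8, with a triple bond to C5, a single bond to C4 and the formal plus charge; the formal minus charge is on C4. In the other partner, C3 and C6 are joined by a triple bond. C3 carries a methyl group and C6 a benzene ring, and that ring has a cyano group para to C6.

The step drawn here, read from left to right, is a 1,3-dipolar cycloaddition of a nitrile ylide to an alkyne.

The new bond C5-C6 joins the methyl-bearing end of the ylide to the aryl-bearing alkyne carbon. The new bond C4-C3 joins the methylene end to the methyl-bearing alkyne carbon. The triple bond C6-C3 is drawn as a double bond in the product, and the ylide's carbon-nitrogen triple bond is drawn as a double bond too. What is new in `C[C:5]1=[N:8][CH2:4][C:3](C)=[C:6]1c1ccc(C#N)cc1` is a neutral five-membered ring with one nitrogen in it, and the formal charges are gone.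

Electronic energies in the gas phase, barriers from the complex of the two partners; both levels on geometries from B3LYP-D3(BJ)/def2-SVP. +0.2 kcal/mol: by so much this step's barrier moves from M06-2X/def2-TZVP, 12.3 kcal/mol, to ωB97M-V/def2-TZVP, 12.5 kcal/mol. The class's own record, 42 steps computed alike: a median move of -0.2 kcal/mol, eight of ten from -0.5 kcal/mol to +0.3 kcal/mol: this step lies inside that span. The class's median move is small, -0.2 kcal/mol, so it is the allowance that counts; what carries over to a next step computed alike is the barrier at M06-2X/def2-TZVP plus the class's median, with an allowance of 0.5 kcal/mol, as an estimate of the barrier at ωB97M-V/def2-TZVP: it held in eight of ten or more of these steps. Left as it stands, this step's 12.3 kcal/mol at M06-2X/def2-TZVP lies 0.2 kcal/mol from its barrier at ωB97M-V/def2-TZVP; once the median is added the distance is 0.4 kcal/mol (the sum: 12.1 kcal/mol): within the allowance; on this step the median added makes the miss larger, not smaller. This step is one of the 42 steps counted.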